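Notes on this one, read from the drawing: `n1(cc(C2CC2)nn1)Cc1[c:6]c(c(cc1)Oc1ccccc1Cl)OC[CH:5]=[CH2:9]>>c1(Oc2c(cccc2)Cl)c2OC[CH:5][CH2:9][c:6]2c(cc1)Cn1nnc(c1)C1CC1`. C6 is the radical carbon of the ring. One of its ring neighbours carries the triazolylmethyl group and the other carries the allyloxy oxygen. C9 is the terminal methylene end of the alkene, and C5 is the inner alkene carbon, joined to the methylene group on the ether oxygen. The drawing shows a six-membered ring closure by an aryl radical onto an allyl group. One bond forms, C9-C6, and C9-C5 turns into a single bond.

From the structures one would expect a very reactive radical, since the unpaired electron should sit in an in-plane orbital. The forecaster reasoned that such an addition should have a small intrinsic barrier and an early transition state, with the forming bond long and the alkene only slightly stretched. The forecaster argued that the tether would work against this, because the link through the ether oxygen would have to fold to bring the alkene in along the radical orbital. The reactant might also gain stabilisation from folded shapes, which would raise the barrier slightly. The tether should also compress the approach a little, which would make the forming bond slightly shorter than in an unconstrained addition.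

Now the transition state. The saddle point has C9-C6 at 2.31 Å in the transition structure. The guess of 2.25 Å for C9-C6 ended up 0.06 Å too short. For the alkene carbons, the calculation returns C9-C5 at 1.32 Å at the start of the path, C9-C5 at 1.34 Å in the transition structure and C9-C5 at 1.48 Å at the product end of the path. The new bond in the product appears as C9-C6 at 1.51 Å at the end of the path.

Next, the energy. Energies are gas-phase electronic energy, measured from the minimum on the reactant side. The source of energies and geometries is the neural network potential OrbMol v2. This step needs a barrier of 6.8 kcal/mol. On that height, the blind guess of 7.5 kcal/mol for the barrier proved 0.7 kcal/mol too high. As for where the step lands, the calculation yields a reaction energy of -38.1 kcal/mol from one end of the path to the other. The path was traced from a single initial conformer. The potential was fitted to ωB97M-V in def2-TZVPD.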